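`C/[C:5](C1OCCO1)=[S+:8]\[O-:1].COC(=O)[CH:2]=[CH2:7]`

The bonds to be made are C5-C7 and O1-C2, in `C/[C:5](C1OCCO1)=[S+:8]\[O-:1].COC(=O)[CH:2]=[CH2:7]>>COC(=O)[C@H:2]1[O:1][S:8][C@:5](C)(C2OCCO2)[CH2:7]1`. As drawn, from left to right, this step is a 1,3-dipolar cycloaddition of a sulfine (a thiocarbonyl oxide) to an alkene. This sulfine has two forms, and this step starts from the one with the larger group on carbon across from the oxygen; its barrier and reaction energy count from that form alone.

What does the sulfine bring to these bonds? C5 is double-bonded to S8. S8 carries a formal positive charge, and O1, joined to S8 by a single bond, carries a formal negative charge. Beside S8, C5 bears a methyl group and a five-membered ring with two oxygen atoms, a cyclic acetal, attached through the carbon that lies between those two oxygens.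

What does the second molecule bring? It is methyl acrylate, with a double bond between C2 and C7. C2 bears one hydrogen and the methyl ester group, whose carbonyl carbon is bound directly to C2. C7 is a methylene end with two hydrogens.

Which atoms meet? C5 of the sulfine meets the methylene end C7, and O1 meets C2, the carbon that bears the ester group. The saddle point of this step is exo, with the ester carbonyl group s-cis to the reacting double bond beside it, and there the reacting atoms form a ring of five atoms.

What is new in the product? C5-S8 drops to a single bond, and C7-C2 drops to a single bond. A saturated five-membered ring now holds O1, S8, C5, C7 and C2, and the formal charges are gone. C5 is a stereocentre bearing the methyl group and the acetal ring, and C2 is a stereocentre bearing the ester group and one hydrogen.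

One level throughout, B3LYP-D3(BJ)/def2-SVP, geometries and harmonic frequencies included; 298.15 K, ideal gases at 1 atm each; in this class two molecules meet at the saddle point; each barrier is taken from the separated molecules. From electronic to Gibbs free energy a barrier adds three changes: zero-point energy, thermal enthalpy, and entropy times minus the temperature. In free energy the barrier of this step reads 23.5 kcal/mol, in electronic energy 8.5 kcal/mol: they differ by the correction, +15.0 kcal/mol. Two molecules become one unit at the saddle point, so free motion turns into vibration: the entropy term alone comes to +14.2 kcal/mol. Counted over 491 of the class's steps, the correction has a median of +14.9 kcal/mol; the middle four fifths reach from +14.0 kcal/mol to +15.8 kcal/mol; the step told here lies inside that range. A margin of 0.9 kcal/mol around the electronic barrier plus 14.9 kcal/mol took in at least four in five of these steps: keep it for a further step. 8.5 kcal/mol plus 14.9 kcal/mol makes 23.4 kcal/mol; computed: 23.5 kcal/mol; the gap, 0.1 kcal/mol, lies inside the margin. A basis as small as def2-SVP describes oxidised sulfur poorly. On the same geometries the more reliable ωB97M-V/def2-TZVP gives this step an electronic barrier of 20.6 kcal/mol.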